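Which groups sit at the reacting atoms? In `C[C:8](=[O:4])[CH:1]=[C:6]=[O:5]` you find a methyl group on C8, which also carries O4 as a ketone oxygen, and a hydrogen on C1, the carbon between C8 and the ketene carbon C6. In `CS(=O)(=O)/[N:3]=[CH:10]/C` a methanesulfonyl group sits on N3, and C10 carries a methyl group and a hydrogen. The right-hand side is the single molecule `CS(=O)(=O)[N:3]1[C:6](=[O:5])[CH:1]=[C:8](C)[O:4][C@@H:10]1C`. As drawn, from left to right, this step is a [4+2] cycloaddition of an alpha-oxoketene with an imine to a 2,3-dihydro-1,3-oxazin-4-one.

What is new on the product side? O4-C10 forms, and C6-N3 forms. You are now looking at one six-membered ring. Is any link between two atoms gone outright? No: what you lose are double bonds. C10-N3 drops to a single bond, O4-C8 drops to a single bond, and C1-C6 drops to a single bond, while C8-C1 rises to a double bond. And what do the reacting atoms carry now? N3 bears the methanesulfonyl group and is bonded to C6 and C10, with C6 a ring carbonyl carbon bearing O5. C10 bears its methyl group and hydrogen between O4 and N3, and the drawing gives this carbon a defined configuration. O4, once a ketone oxygen, is a ring oxygen between C8 and C10.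

Reaction energies are differences between the separate, relaxed molecules of the two sides; only the level of the energy changes: the geometries are those of B3LYP-D3(BJ)/def2-SVP; all energies are electronic energies in the gas phase. For this step the calculation gives a reaction energy of -40.0 kcal/mol at B3LYP-D3(BJ)/def2-SVP and of -33.9 kcal/mol at ωB97M-V/def2-TZVP; the shift is +6.1 kcal/mol. Over 40 counted steps of this class, the shift has its median at +5.5 kcal/mol; +2.3 kcal/mol to +6.3 kcal/mol holds eight of ten; this step is among those counted and lies inside that span. On a further step of the class, its reaction energy at B3LYP-D3(BJ)/def2-SVP plus 5.5 kcal/mol stands for the one at ωB97M-V/def2-TZVP, with a margin of 3.2 kcal/mol, as far as that span reaches from the median; what the margin covers is the shift's spread among the counted steps, not the error of either level. Applied to this step, the rule turns -40.0 kcal/mol into -34.5 kcal/mol (plus 5.5 kcal/mol); the value computed at ωB97M-V/def2-TZVP is -33.9 kcal/mol, a gap of 0.6 kcal/mol, inside the margin.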